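What the forecaster could not see was any number from the calculation; what it could see were the structures and the list of bonds that change. The case deserves attention for that reason, since the structures alone had to carry the estimate. The reaction as drawn is `C[C:4](=O)[CH:2](C)O[C:1](O)=[O:8]>>C[C:4](=O)[O:8][C:1]1(O)O[CH:2]1C`.

In the reactant, C2 carries a methyl group, the acetyl carbon C4 and the ether oxygen of the carbonate group. The carbonate carbon C1 bears that same oxygen, a hydroxyl group and the carbonyl oxygen O8. In the product, C1, C2 and the ether oxygen make up a three-membered ring, and the acetyl group is bonded through C4 to O8. Reading the two sides against each other, C2-C4 breaks, C2-C1 forms, C4-O8 forms, and C1-O8 drops to a single bond. The four atoms C1, C2, C4 and O8 are therefore the ones whose bonds change.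

The forecaster reasoned that the acetyl group would have to bridge C2 and O8 across a span not arranged for that journey. It argued that C2 would lose the support of its carbonyl neighbour as the old carbon-carbon bond lengthened. The forecaster judged the product to be electronically destabilised relative to the relaxed open-chain reactant. It concluded that all three burdens should weigh on the barrier. The forecaster expected a strongly uphill step, and it expected a late transition state that would look like the product. By the same reasoning, the forming C2-C1 bond should already be fairly short at the saddle point. The breaking C2-C4 bond should be stretched beyond a normal single bond.

The energies here follow one convention: barriers are counted from the minimum at the reactant end of the path; unless something else is named they are given in electronic energy, in the gas phase, at ωB97M-V/def2-TZVP//B3LYP-D3(BJ)/def2-SVP. For this step the calculation arrives at an 83.2 kcal/mol barrier in electronic energy above the minimum at the reactant end of the path at ωB97M-V/def2-TZVP//B3LYP-D3(BJ)/def2-SVP in the gas phase. The blind forecast of 65.0 kcal/mol for the barrier in electronic energy above the minimum at the reactant end of the path at ωB97M-V/def2-TZVP//B3LYP-D3(BJ)/def2-SVP in the gas phase was 18.2 kcal/mol too low. The two ends of the step are separated by a 30.6 kcal/mol reaction energy in electronic energy between the minima at the two ends of the path at ωB97M-V/def2-TZVP//B3LYP-D3(BJ)/def2-SVP in the gas phase.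

The geometry comes now, beginning with the new ring bond. The path has C2-C1 measuring 1.47 Å at the product end of the path, and the optimised saddle point has C2-C1 measuring 1.89 Å at the transition state. The forecast of 1.90 Å for C2-C1 was 0.01 Å too long, which counts as a hit. The bond to the acetyl carbon is the one given up, and the path opens with C2-C4 measuring 1.54 Å at the reactant end of the path and reaches the saddle point with C2-C4 measuring 2.20 Å at the transition state. On the breaking bond, the forecast of 2.10 Å for C2-C4 was 0.10 Å too short, which counts as a hit. The bond that receives the acetyl group appears with C4-O8 measuring 1.56 Å, against C4-O8 measuring 1.38 Å at the product end of the path.

The saddle point itself has a single imaginary frequency of 626i cm-1. Within that mode, C2-C4 makes up 41% of the stretching of the three forming and breaking bonds in the imaginary mode, C2-C1 makes up 37% of the stretching of the three forming and breaking bonds in the imaginary mode, and C4-O8 makes up 22% of the stretching of the three forming and breaking bonds in the imaginary mode.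

One further measure needs a definition: by bond order is meant the Wiberg bond order in the IAO basis, by charge the IAO charge, at B3LYP-D3(BJ)/def2-SVP. The saddle point carries a bond order of 0.35 for C2-C1 at the transition state, a bond order of 0.65 for C4-O8 and a bond order of 0.30 for C2-C4, and the former carbonyl bond stands at a bond order of 1.16 for C1-O8. Counted as progress, C2-C1 has made 37% of its change in bond order, while C4-O8 has made 64% of its change in bond order and C2-C4 has made 68% of its change in bond order. The three forming and breaking bonds have made 56% of their change in bond order on average. In the calculation, along the path the bonds change in one stage. On the position of the saddle point along the path, the blind forecast that the transition state would be late does not hold: the saddle point is central.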